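`C[C:6]#[N+:10][N-:7][C:5](c1c(F)c(F)c(F)c(F)c1F)=[C:2](C)[CH3:8]`

A methyl group sits on the nitrile carbon C6 and a pentafluorophenyl group on C5 in the step `C[C:6]#[N+:10][N-:7][C:5](c1c(F)c(F)c(F)c(F)c1F)=[C:2](C)[CH3:8]>>C/[CH:6]=[N:10]/[N:7]=[C:5](/c1c(F)c(F)c(F)c(F)c1F)[C:2](C)=[CH2:8]`. C2, double-bonded to C5, carries two methyl groups, and one of these, with carbon C8, bears the migrating hydrogen H8. As drawn, from left to right, this step is a [1,6] shift of hydrogen from a methyl group, cis to the dipole on the far carbon of the vinyl group, to the nitrile carbon of an N-vinyl nitrile imine, giving an azine. This shift is one of two rival steps of this nitrile imine, and this calculation does not show it to beat the other, ring closure to a 4H-pyrazole. The reactant is a neutral molecule with two formal charges. N10 bears the positive charge and is triply bonded to C6; N7 bears the negative charge and is singly bonded to C5, and the two nitrogen atoms are joined to each other. C6 carries no hydrogen in the reactant, and C8 carries three. Counting from C8 through C2, C5, N7 and N10 to C6 gives a chain of six atoms, with the two carbons that exchange H8 at its ends. The product is an azine without formal charges. One end of its nitrogen pair is double-bonded to C6, which bears a methyl group and the former H8. The other end is double-bonded to C5, which bears the pentafluorophenyl group and an isopropenyl group, and in that isopropenyl group C2 carries a methyl group and the terminal methylene carbon C8. On the product side H8-C6 is the new bond, and H8-C8 breaks. C8-C2 rises to a double bond, and C5-N7 rises to a double bond. C2-C5 drops to a single bond. N10-C6, triple in the reactant, is double in the product. The two levels differ in how the energy is computed, not in the structures: the geometries are those of B3LYP-D3(BJ)/def2-SVP; all energies are electronic energies in the gas phase; by reaction energy is meant the difference between the reactant and the product, each at its lowest located minimum. This step's reaction energy is -16.1 kcal/mol at B3LYP-D3(BJ)/def2-SVP and -23.1 kcal/mol at ωB97M-V/def2-TZVP: the reaction energy shifts by -7.0 kcal/mol. For this class (99 counted steps), the same change of level shifts the reaction energy by -7.2 kcal/mol in the median, by -8.6 kcal/mol to -5.9 kcal/mol in eight of ten; among those counted, this step lies inside that span. On a further step of the class, take 7.2 kcal/mol off its reaction energy at B3LYP-D3(BJ)/def2-SVP to estimate the one at ωB97M-V/def2-TZVP; 1.4 kcal/mol is the margin, that span's farthest reach from its median; what the margin covers is the shift's spread among the counted steps, not the error of either level. Worked on this step, -16.1 kcal/mol less 7.2 kcal/mol makes -23.3 kcal/mol; the calculation at ωB97M-V/def2-TZVP has -23.1 kcal/mol, a gap of 0.2 kcal/mol, inside the margin; the rule aside, 7.0 kcal/mol separates the value at B3LYP-D3(BJ)/def2-SVP from the value at ωB97M-V/def2-TZVP.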